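Notes to self on a cycloaddition with a fork in it. The partners are `C/[N+:3]([O-:5])=[CH:7]/c1cccc(Cl)c1` and `COC[C:2]#[CH:1]`. The first is a nitrone: N3 carries a methyl group and the oxygen O5, and it is double-bonded to C7. C7 bears one hydrogen and a phenyl ring with chlorine in the meta position. The second is an alkyne with a triple bond between C1 and C2: C1 bears hydrogen and nothing else, and C2 bears a methoxymethyl group. The nitrone offers two ends, C7 and O5, and the alkyne offers two ends, C1 and C2, so they can pair up in two ways.

On the substituted carbon at carbon path, C7-C2 and O5-C1 form, giving `COC[C:2]1=[CH:1][O:5][N:3](C)[C@@H:7]1c1cccc(Cl)c1`. On the substituted carbon at oxygen path, C7-C1 and O5-C2 form, giving `COC[C:2]1=[CH:1][C@H:7](c2cccc(Cl)c2)[N:3](C)[O:5]1`. Each product has a five-membered ring made of C7, N3, O5 and the two alkyne carbons, with a double bond left between C1 and C2, and C7-N3 drops to a single bond. C7 and C2 are ring neighbours in the first product; in the second, C1 stands between them.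

The forecaster reasoned that C7 with its aryl group would leave less room than the small O5. It reasoned that C7 would go for the unsubstituted C1 and leave C2 to the oxygen end. The forecaster argued that the largest frontier coefficient of the nitrone would sit on C7 and the larger accepting coefficient of the alkyne on C1, but it was mistaken about the nitrone, whose donating orbital, the HOMO, is largest on O5. Matching the coefficients as the forecaster placed them would again put C7 on C1 and O5 on C2. The forecaster thought that the methoxymethyl group would not reverse this preference. The aryl group and the methoxymethyl chain would get in each other's way on the other path. The forecaster expected that the substituted carbon at oxygen path would have the lower barrier, and it guessed a definite size for the gap.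

Unless the sentence names something else, read every energy as electronic energy at ωB97M-V/def2-TZVP on geometries from B3LYP-D3(BJ)/def2-SVP in the gas phase and every barrier as measured from the separated molecules. On the two barriers: the blind forecast that the substituted carbon at oxygen path would have the lower barrier holds: the barrier in electronic energy above the separated molecules at ωB97M-V/def2-TZVP//B3LYP-D3(BJ)/def2-SVP in the gas phase on the substituted carbon at oxygen path, 12.9 kcal/mol, is lower than that on the substituted carbon at carbon path, 14.1 kcal/mol. The blind forecast of 2.5 kcal/mol for the gap by which the substituted carbon at oxygen path would lie below the other, both barriers taken in electronic energy above the separated molecules at ωB97M-V/def2-TZVP//B3LYP-D3(BJ)/def2-SVP in the gas phase, came out 1.3 kcal/mol too large, which counts as a hit.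

The substituted carbon at oxygen path is favoured over the substituted carbon at carbon path, of the paths computed, and the barrier in electronic energy above the separated molecules at ωB97M-V/def2-TZVP//B3LYP-D3(BJ)/def2-SVP in the gas phase of the substituted carbon at carbon path lies 1.2 kcal/mol above that of the substituted carbon at oxygen path. Now the two products: the reaction energy in electronic energy between the separate, relaxed molecules of the two sides at ωB97M-V/def2-TZVP//B3LYP-D3(BJ)/def2-SVP in the gas phase on the substituted carbon at oxygen path, -49.2 kcal/mol, and that on the substituted carbon at carbon path, -48.9 kcal/mol, are about the same.

Next, the saddle points themselves. On both paths the reacting atoms form a ring of five atoms there. How far along are they? By bond order is meant the Wiberg bond order in the IAO basis, by charge the IAO charge, at B3LYP-D3(BJ)/def2-SVP. The transition state is early in both paths. The two paths are about the same in the mean share of their change in bond order that the two forming bonds have made and the charge on C7, all at the transition state.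

That leaves the balance between the two forming bonds, and the charges. Do the forming bonds move evenly on each path? The synchronicity at the transition state of the substituted carbon at oxygen path, 0.91, is smaller than that at the transition state of the substituted carbon at carbon path, 0.98. At the transition state of the substituted carbon at carbon path, O5-C1 and C7-C2 are about equally far along.

Now the charges on the oxygen and the two alkyne carbons. The calculation has -0.43 e on O5 at the transition state of the substituted carbon at oxygen path, -0.27 e on C1 and 0.01 e on C2. The other member has -0.41 e on O5 at the transition state of the substituted carbon at carbon path, -0.11 e on C2 and -0.15 e on C1.

One last look, at the level used for the geometries: the barrier in electronic energy above the separated molecules at B3LYP-D3(BJ)/def2-SVP in the gas phase on the substituted carbon at oxygen path, 9.0 kcal/mol, and that on the substituted carbon at carbon path, 9.8 kcal/mol, are about the same.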